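At the reactant end of the path, before any bond has started to change, two molecules are present: the nitrone `C=[N+]([O-])C1CC1` and the nitrile `N#Cc1cccc(Cl)c1`. The reaction as drawn, with its reacting atoms labelled, is `C1CC1[N+:2](=[CH2:7])[O-:9].Clc1cccc([C:3]#[N:1])c1>>Clc1cccc([C:3]2=[N:1][CH2:7][N:2](C3CC3)[O:9]2)c1`. As drawn, from left to right, this step is a 1,3-dipolar cycloaddition of a nitrone to a nitrile.

The nitrone contributes three of the atoms that concern this discussion. C7 is a methylene end: it bears two hydrogens and no other group, and it is joined to N2 by a double bond. N2 carries the formal positive charge and, beside C7 and O9, bears a cyclopropyl group, attached through one carbon of that ring. O9 is the terminal oxygen, with the formal negative charge and no further substituent. The nitrile contributes two atoms. C3 and N1 are joined by a triple bond. N1 is the terminal atom of the cyano group and bears nothing else, whereas C3 is attached to a benzene ring. That ring carries a chlorine atom meta to the cyano group, so the chlorine stands neither on a reacting atom nor on an atom next to one.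

Two bonds form in this step, C7-N1 and O9-C3. Each joins an end of the nitrone to an end of the nitrile: the methylene carbon bonds to the nitrile nitrogen, and the oxygen bonds to the nitrile carbon. C7-N2 drops to a single bond. N1-C3 goes from a triple bond to a double bond. N2-O9 is drawn as a single bond in both reactant and product, and the formal charges on N2 and O9 are absent from the product. No drawn bond breaks outright, and the product is one molecule. In it, C7 stands between N1 and N2, and C3 bears the chlorinated benzene ring, a double bond to N1 and a single bond to O9. N2 keeps its cyclopropyl group. The drawings give the two ends of the path and nothing between them. At the saddle point the reacting atoms form a ring of five atoms: C7, N1, C3, O9 and N2.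

Counted from the complex of the two partners, the energies are electronic, at B3LYP-D3(BJ)/def2-SVP in the gas phase; how far a bond has come is measured by the share made of its change in Wiberg bond order from end to end of the path. The step has a barrier of 19.3 kcal/mol and a reaction energy of -16.1 kcal/mol. At the saddle point C7-N1 measures 2.01 Å (bond order 0.42) and O9-C3 measures 1.92 Å (bond order 0.41). On the mean the two forming bonds have come 40% of their way at the saddle point; the 57 steps of its class computed alike show a median of 40%, eight of ten between 36% and 42%: this step lies inside that span. These steps split at their median reaction energy, -16.6 kcal/mol: the more downhill half has its saddle points at a median of 39%, the other half at 41%: in this class the bonds have come less far at the saddle points of the more downhill steps; this step is of the less downhill half. Beside two other classes computed alike, from the most downhill on, each with its median reaction energy and the median of how far the bonds have come at its saddle points: 30 steps of the kind a gas-phase four-centre addition of a single alcohol molecule across the two carbons of a ketene: -38.7 kcal/mol, 46%; this step's own class, 57 steps: -16.6 kcal/mol, 40%; 59 steps of the kind a retro-Diels-Alder loss of carbon dioxide from the bicyclic adduct of a 2-pyrone and an alkene: -8.5 kcal/mol, 54%. Eight of ten or more of the steps of this step's class keep within 4 points of its median; allow for as much on a next step of the class; less far the more downhill that next step is.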